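Here is what the forecaster saw on the board, and its opening thought was of the ring: `COC(=O)C[C:9]1=[C:3](c2ccccc2)[O:5][C:7](=[O:1])[C:2]1=[O:6]>>COC(=O)C[C:9]([C:3](c1ccccc1)=[O:5])=[C:2]=[O:6].[C-:7]#[O+:1]`. As drawn, from left to right, this step is a loss of carbon monoxide from a furan-2,3-dione to an alpha-oxoketene.

Let us read the drawing slowly. The ring has five atoms: C2, C9, C3, O5 and C7. C7 carries O1, C2 carries O6, C3 carries the phenyl group, and C9 carries a methylene that leads to the ester group. Two bonds break, O5-C7 and C7-C2, so C7 leaves with O1 as carbon monoxide. On the side that stays, C2-C9 rises to a double bond, C9-C3 drops to a single bond, and O5-C3 rises to a double bond, while on the side that leaves, C7-O1 rises to a triple bond.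

Now we follow the forecaster's reasoning. The forecaster reasoned that C7-C2 joined two carbonyl carbons and would stretch readily. The forecaster argued that O5-C7 had partial double-bond character from the oxygen lone pair, so it would stretch somewhat less. Both bonds should be clearly elongated at the saddle point. The forecaster reasoned that two ring sigma bonds had to stretch before the new pi systems developed, and that this would demand a real climb. The phenyl group on C3 should ease that climb by conjugating with the emerging benzoyl carbonyl. The forecaster judged that the old bonds and the new pi systems would be equally far along, and it pictured a central transition state.

Let us turn to the calculation. It locates a saddle point with a single imaginary frequency of 193i cm-1. What follows is electronic energy at ωB97M-V/def2-TZVP on geometries from B3LYP-D3(BJ)/def2-SVP in the gas phase wherever nothing else is named, with each barrier counted from the minimum at the reactant end of the path. For the height of that saddle point, we have a barrier in electronic energy above the minimum at the reactant end of the path at ωB97M-V/def2-TZVP//B3LYP-D3(BJ)/def2-SVP in the gas phase that comes to 32.8 kcal/mol. The blind forecast of 32.0 kcal/mol for the barrier in electronic energy above the minimum at the reactant end of the path at ωB97M-V/def2-TZVP//B3LYP-D3(BJ)/def2-SVP in the gas phase was 0.8 kcal/mol too low, which counts as a hit. For the step as a whole, we write down a 17.3 kcal/mol reaction energy in electronic energy between the minima at the two ends of the path at ωB97M-V/def2-TZVP//B3LYP-D3(BJ)/def2-SVP in the gas phase.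

Next we go to the geometry, and we begin with the ring as optimised: O5-C7 measuring 1.38 Å at the reactant end of the path and C7-C2 measuring 1.55 Å give us our starting distances. Moving to the top of the climb, we find O5-C7 measuring 2.14 Å at the transition state. The forecast of 1.88 Å for O5-C7 was 0.26 Å too short. The other bond of C7 appears with C7-C2 measuring 2.15 Å. The forecast of 2.02 Å for C7-C2 was 0.13 Å too short, which counts as a hit. Counted from the starting distances, O5-C7 has stretched more than C7-C2, so the guess that it would stretch less does not hold.

We look at the motion across the top. O5-C7 makes up 35% of the stretching of the two breaking bonds in the imaginary mode, and C7-C2 makes up 65% of the stretching of the two breaking bonds in the imaginary mode.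

Now we ask how far the electrons have moved. The charges are IAO charges and the bond orders are of Wiberg's kind, in the IAO basis, at B3LYP-D3(BJ)/def2-SVP. On the departing carbon we compare C7 with a charge of 0.47 e at the reactant end of the path with C7 with a charge of 0.25 e at the transition state. The bonds on the side that stays show a bond order of 1.62 for O5-C3 and a bond order of 1.45 for C2-C9, beside a bond order of 1.15 for C9-C3. For the two bonds that break, O5-C7 has covered 80% of the way to its product bond order, and C7-C2 has covered 66% of the way to its product bond order. The two breaking bonds have made 73% of their change in bond order on average. Along the path the bonds change in one stage, and along the path O5-C7 changes before C7-C2. As for where the saddle point sits on the path, the blind forecast that the transition state would be central does not hold: the saddle point is late.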